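Put yourself in the forecaster's seat. What could it see? It saw the structures, the bonds that change, the level of theory and the medium. What could it not see? It had no number from the calculation. Here is the reaction as it was drawn: `C1C(=O)c2c(nc(O)c([C@@](OC)([O-:5])[NH2+:3]CCC)c2)C[C@H]1C.[nH:9]1[c:7](cccc1)=[O:2]>>C1(=O)c2cc([C@@]([OH:5])([NH:3]CCC)OC)c(O)nc2C[C@@H](C)C1.c1cc[c:7]([n:9]c1)[OH:2]`.

Read the left side with me. In the substrate, N3 carries a positive charge and bears H3, O5 carries a negative charge, and both are bonded to the same carbon, which also holds a methoxy group. In the pyridone, N9 bears H9, and C7 is double-bonded to O2. On the right side, the former H9 sits on O5 and the former H3 sits on O2. So O5-H9 and H3-O2 form, while N3-H3 and N9-H9 break. The step is a proton relay by way of 2-pyridone that turns a zwitterionic tetrahedral adduct into the neutral form.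

What would you reason from there? The forecaster reasoned that charges held apart on neighbouring atoms would be poorly stabilised in the gas phase. It expected O5 to remain a very strong base towards the acidic hydrogen of the pyridone. It judged that the ammonium at N3 would be quite acidic as well. The forecaster concluded that only a small geometric adjustment would be needed. It expected the loss of the separated charges to outweigh the cost of forming the hydroxy tautomer. The forecaster expected a small barrier. At the transition state the forecaster pictured H9 in flight between N9 and the strongly basic O5. It expected H3 to be only moderately stretched from N3.

Now the calculation. Both energies and geometries were computed with OrbMol v2, which is a neural network potential. The zero is the reactant-side minimum, with gas-phase electronic energy; in that minimum the molecules lie together as one complex.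

Set the two sides against each other and you have a -1.7 kcal/mol reaction energy from one end of the path to the other, with the products still together as one complex. And how high is the saddle point? The step comes with a 6.7 kcal/mol barrier. The blind guess of 2.5 kcal/mol for the barrier was 4.2 kcal/mol too low. The start is one located arrangement of the partners, in one conformer, which need not be the lowest.

Next, look at H9. For the bond it gives up, you have N9-H9 of length 1.03 Å at the path's reactant end and N9-H9 measuring 1.18 Å at the saddle point. For the bond it makes, you have O5-H9 measuring 0.99 Å at the path's end and O5-H9 measuring 1.33 Å at the transition state. The guess of 1.30 Å for O5-H9 came out 0.03 Å too short.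

You will want bond orders as well, and one word on them is needed: GFN2-xTB yielded the Wiberg bond orders. Around H9 you have O5-H9 with a bond order of 0.32 at the saddle and N9-H9 with a bond order of 0.56. Around H3 the pair is H3-O2 with a bond order of 0.52 and N3-H3 with a bond order of 0.35. In the pyridone ring you also find O2-C7 with a bond order of 1.29.

Now for the lengths around H3. On the oxygen side you have H3-O2 measuring 0.99 Å at the path's end and H3-O2 measuring 1.14 Å at the saddle. On the nitrogen side you have N3-H3 measuring 1.05 Å at the reactant end of the path and N3-H3 measuring 1.37 Å in the transition state. The guess of 1.15 Å for N3-H3 ended up 0.22 Å too short. The potential stands in for ωB97M-V/def2-TZVPD. The energy of the saddle point was lowered by three tenths of a kcal/mol, to match DFT on similar steps. Electronic energies include no zero-point energy, while a hydrogen moves in this step. The drawing leaves out a hydrogen bond from a hydroxyl hydrogen of the substrate to O5, present at all three points.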